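`C[Si](C)(C)c1cc[n:7]cc1.[CH2:5]1[O:1][O:9]1`

Nitrogen N7 of `C[Si](C)(C)c1cc[n:7]cc1` carries no substituent and has a ring carbon bearing a hydrogen on each side. The trimethylsilyl group stands on the ring carbon opposite N7. That ring has six atoms. The partner, `[CH2:5]1[O:1][O:9]1`, is a ring of three atoms. Its oxygens O1 and O9 are bonded to each other, and each of them is bonded to C5, a methylene carbon with two hydrogens.

What joins these two molecules? The reaction as drawn is `C[Si](C)(C)c1cc[n:7]cc1.[CH2:5]1[O:1][O:9]1>>C[Si](C)(C)c1cc[n+:7]([O-:1])cc1.[CH2:5]=[O:9]`. The step drawn here, read from left to right, is an oxidation of a pyridine at nitrogen to its N-oxide by a dioxirane.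

Which bonds have to change? Read from the two sides of the arrow, N7-O1 forms, while O1-O9 and O1-C5 break. O9-C5 rises to a double bond. N7 ends with a formal positive charge and O1 with a formal negative charge. The three-membered ring is gone.

How high is the saddle point between the two sides? Energies are given in electronic energy at ωB97M-V/def2-TZVP//B3LYP-D3(BJ)/def2-SVP in the gas phase and a barrier is counted from the separated molecules, unless something else is named. For the passage of O1 from the ring to N7, the calculation finds a barrier of 19.8 kcal/mol above the separated molecules, in electronic energy at ωB97M-V/def2-TZVP//B3LYP-D3(BJ)/def2-SVP in the gas phase.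

Is that one number for this saddle point, whatever the level? With the saddle point and the minima on both sides kept as optimised at B3LYP-D3(BJ)/def2-SVP, the barrier in electronic energy above the separated molecules in the gas phase comes to 9.1 kcal/mol at B3LYP-D3(BJ)/def2-SVP, 12.2 kcal/mol at B3LYP/6-31G(d), 9.4 kcal/mol at B3LYP-D3(BJ)/def2-TZVP, 15.1 kcal/mol at ωB97X-D/6-311+G(d,p) and 19.8 kcal/mol at ωB97M-V/def2-TZVP.

How far does each of these stand from the level that produced the geometries? Set against B3LYP-D3(BJ)/def2-SVP, B3LYP/6-31G(d)//B3LYP-D3(BJ)/def2-SVP raises the barrier, counted from the separated molecules, by 3.1 kcal/mol; both barriers are in electronic energy in the gas phase. The next comparison keeps the functional of the geometries and changes the basis set. Set against B3LYP-D3(BJ)/def2-SVP, B3LYP-D3(BJ)/def2-TZVP//B3LYP-D3(BJ)/def2-SVP moves the barrier, counted from the separated molecules, by 0.3 kcal/mol: the two values count as about the same; both barriers are in electronic energy in the gas phase. The third brings in another functional along with another basis set. Set against B3LYP-D3(BJ)/def2-SVP, ωB97X-D/6-311+G(d,p)//B3LYP-D3(BJ)/def2-SVP raises the barrier, counted from the separated molecules, by 6.0 kcal/mol; both barriers are in electronic energy in the gas phase.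

Where does the step lead? The right side of the arrow holds `C[Si](C)(C)c1cc[n+:7]([O-:1])cc1`, with O1 on N7, and `[CH2:5]=[O:9]`, with O9 left on C5. The step has a -31.0 kcal/mol reaction energy between the minima at the two ends of the path, in electronic energy at ωB97M-V/def2-TZVP//B3LYP-D3(BJ)/def2-SVP in the gas phase. The path shows a -37.7 kcal/mol reaction energy between the minima at the two ends of the path, in electronic energy at B3LYP-D3(BJ)/def2-SVP in the gas phase.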